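Let us begin at the reactant end of the path, before any bond has started to change, with the whole step in front of you: `c1coc(-c2cn[c:4]([N:9]=[N+:2]=[N-:6])[n:5]c2)c1>>c1coc(-c2cn[c:4]3[n:9][n:2][n:6][n:5]3c2)c1`. The step drawn here, read from left to right, is an azide-tetrazole ring closure.

What do you have on the left? The core is a pyrimidine, a six-membered ring with two nitrogens, and it carries two groups. Find C4 in that ring. It bears the azide group and stands between two ring nitrogens: one is N5, and the other has no label. N5 has C4 as one neighbour and a ring carbon bearing hydrogen as the other.

Now read along the azide group, a chain of three nitrogens. N9 is bonded to C4, N2 is the middle atom with the formal plus charge, and N6 is the terminal atom with the formal minus charge. The second group is a furan, a five-membered ring with one oxygen. It stands on the pyrimidine carbon opposite C4, joined through the furan carbon next to the oxygen. It carries no labelled atom.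

What has to happen to reach the right side? Compare N5 and N6. On the left they are two separate ends, one in the ring and one at the tip of the chain. On the right they are bonded. So N5-N6 forms, and it is the one new bond of the step. Does anything break? As drawn, nothing does: N9, N2 and N6 remain a connected chain, and C4 keeps both of its ring nitrogens. One molecule goes in, and one molecule with the same atoms comes out.

What does the closure leave you with? The product has a new five-membered ring, made of one carbon and four nitrogens, fused to the six-membered ring. Walk round it and you pass C4, N9, N2, N6 and N5, and the old ring shares C4 and N5 with it. N5 now has three ring neighbours. The product is drawn with no formal charges, and the furan stands where it stood.

Where on the path between these two structures does the saddle point lie, and how far has N5-N6 come there?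

Energies are electronic, at B3LYP-D3(BJ)/def2-SVP in the gas phase, counted from the minimum at the reactant end of the path; how far a bond has come means the share made of its change in Wiberg bond order between the path's two ends. The step has a barrier of 24.8 kcal/mol and a reaction energy of +6.0 kcal/mol. At the saddle point N5-N6 measures 1.94 Å (bond order 0.47). At the saddle point the forming bond has come 39% of its way; its class, 382 steps computed alike, has a median of 36%, with eight of ten from 23% to 39%: this step lies at the upper edge of that span, within a point of its end. Cut in two at their median reaction energy, +0.9 kcal/mol, these steps part so: the half with the lower reaction energies has its saddle points at a median of 25%, the other half at 38%: in this class the bonds have come less far at the saddle points of the steps with the lower reaction energies; this step is of the half with the higher reaction energies. Over 87 classes computed alike the classes' saddle points lie at a median of 27% in the most downhill third of the classes, by their median reaction energies (-107.9 kcal/mol to -31.5 kcal/mol), of 39% in the middle third and of 51% in the third at the uphill end (-9.5 kcal/mol to +39.7 kcal/mol); this step's class, at +0.9 kcal/mol, stands in the last third; for related steps textbooks know this direction, the more downhill the earlier the saddle point, as the Hammond postulate. Within 13 points of the median of this step's class: there lie eight of ten or more of its steps, and so much a next step of the class has to allow for; less far the lower that next step's reaction energy. At the more reliable ωB97M-V/def2-TZVP the median reaction energy for this step's class would be about -5 kcal/mol in place of +0.9 kcal/mol, so over half of the steps counted for it are downhill, not uphill.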